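At the reactant end of the path stand two molecules, and the reaction as drawn is `CC/[CH:8]=[N+:3](/C)[O-:2].CN(C)C(=O)[C:4]#[CH:7]>>CC[C@@H:8]1[N:3](C)[O:2][C:4](C(=O)N(C)C)=[CH:7]1`. The step drawn here, read from left to right, is a 1,3-dipolar cycloaddition of a nitrone to an alkyne.

In the nitrone, C8 is double-bonded to N3 and carries an ethyl group and a hydrogen. N3 carries a methyl group and the formal positive charge, and it is singly bonded to O2, which holds the formal negative charge. In the alkyne, C4 and C7 share a triple bond. C4 bears the dimethylamide group and C7 bears a hydrogen.

Two bonds form. C8-C7 joins the ethyl-bearing carbon of the nitrone to the hydrogen-bearing carbon of the alkyne, and O2-C4 joins the oxygen to the amide-bearing carbon. The product is a five-membered ring that holds C8, N3, O2, C4 and C7, with the ethyl group on C8, the methyl group on N3 and the dimethylamide group on C4. In that ring C8-N3 has dropped to a single bond, and C4 and C7 are joined by a double bond.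

Three things are open from these drawings: where the transition state lies, how high it stands, and in what order the two new bonds change.

For the energies, here the level is B3LYP-D3(BJ)/def2-SVP in the gas phase, energies are told in electronic energy and a barrier is measured from the complex of the two partners, save where something else is named. For the bonds, the charges are IAO charges and the bond orders are of Wiberg's kind, in the IAO basis. The atoms to watch are C8 and C7, and O2 and C4. At 24% of the stretch of the path in which the bonds change, the electronic energy at B3LYP-D3(BJ)/def2-SVP in the gas phase is 14.4 kcal/mol above the complex of the two partners, with C8-C7 at 2.31 Å (bond order 0.19), O2-C4 at 2.41 Å (0.13).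

Where does the transition state lie? 39% of the stretch of the path in which the bonds change lies before the transition state. At the transition state the two forming bonds stand, on average, at 32% of their change in bond order; under 40% counts as early and over 60% as late, so it is early; the per cent of the stretch measures something else, the place on the way.

How high does it stand? The calculation finds a 16.9 kcal/mol barrier above the complex of the two partners, in electronic energy at B3LYP-D3(BJ)/def2-SVP in the gas phase, and right beside it a 20.0 kcal/mol barrier above the complex of the two partners, in electronic energy at ωB97M-V/def2-TZVP//B3LYP-D3(BJ)/def2-SVP in the gas phase.

Do the two new bonds change together or one after the other? Along the path O2-C4 lags behind C8-C7. C8-C7 is half changed at 45% of the stretch of the path in which the bonds change, and O2-C4 is half changed at 63% of that stretch. The path runs in one stage.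

Back now to the atoms C8, C7, O2 and C4, toward the close of the stretch. At 97% of the stretch of the path in which the bonds change, the electronic energy at B3LYP-D3(BJ)/def2-SVP in the gas phase is 24.3 kcal/mol below the complex of the two partners, with C8-C7 at 1.55 Å (bond order 0.96), O2-C4 at 1.49 Å (0.93). From the point at 97% of that stretch the energy has 13.1 kcal/mol yet to fall to the minimum at the product end of the path. The step has a -37.4 kcal/mol reaction energy between the minima at the two ends of the path, in electronic energy at B3LYP-D3(BJ)/def2-SVP in the gas phase.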